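The cyclobutyl member: `COC(=O)[N:4]=[N+:1]=[N-:5].C1CC([CH:9]=[CH2:8])C1>>COC(=O)[N:4]1[N:1]=[N:5][C@H:9](C2CCC2)[CH2:8]1`

The methyl member: `COC(=O)[N:4]=[N+:1]=[N-:5].C[CH:9]=[CH2:8]>>COC(=O)[N:4]1[N:1]=[N:5][C@H:9](C)[CH2:8]1`

Taken from left to right as drawn, each of the two reactions is a 1,3-dipolar cycloaddition of an azide to an alkene.

Each reaction starts from the same azide, with a methoxycarbonyl group on N4 and the nitrogen chain running from N4 through N1 to N5. Beside it on the left-hand side stands an alkene whose double bond joins the methylene carbon C8 to C9. The right-hand side of each reaction is a single molecule, built around a five-membered ring of N4, N1, N5, C9 and C8. Two new bonds, N4-C8 and N5-C9, close that ring. The C8-C9 double bond of the left-hand side drops to a single bond, and N4-N1 drops to a single bond as well. The formal positive charge on N1 and the formal negative charge on N5 are gone from the right-hand side. The one group that is changed is the substituent on C9: a cyclobutyl group, bound through one of its ring carbons, in the cyclobutyl member, and a methyl group in the methyl member. On the left-hand side this group stands on an alkene carbon; on the right-hand side it stands on a ring carbon bonded to N5 and C8. On both sides, its point of attachment is C9, an atom whose bonds change.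

The four numbers rest on the structures optimised at B3LYP-D3(BJ)/def2-SVP; two reaction energies within 1.0 kcal/mol of each other are too close to call; otherwise the more negative one is named as the lower; only the level changes; the reaction energies stay electronic and in the gas phase; a reaction energy is, for both members, the difference between the separate, relaxed molecules of the two sides, left-hand side subtracted from right-hand side.

The cyclobutyl member has a reaction energy of -25.0 kcal/mol at B3LYP/def2-SVP, the methyl member one of -25.0 kcal/mol, one and the same value to the tenth: no lower member is named.

The reaction energies at B3LYP-D3(BJ)/def2-SVP are -31.6 kcal/mol (the cyclobutyl member) and -30.3 kcal/mol (the methyl member): a difference of 1.3 kcal/mol, and the cyclobutyl member lies lower.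

Run the methyl member's reaction forwards and the cyclobutyl member's backwards, on paper: the energy of that exchange is the methyl member's reaction energy less the cyclobutyl member's.

The cyclobutyl member's reaction energy shifts by -6.6 kcal/mol between B3LYP/def2-SVP and B3LYP-D3(BJ)/def2-SVP; the methyl member's shifts by -5.3 kcal/mol: the difference goes from 0.0 kcal/mol to +1.3 kcal/mol, a change of 1.3 kcal/mol.

For 490 counted pairs from 505 reactions of the class, the median shift of a reaction energy is 7.2 kcal/mol in size, the median change of a difference 0.7 kcal/mol; eight in ten differences change by 1.2 kcal/mol or less; ranking is possible at B3LYP/def2-SVP for 353 pairs: at B3LYP-D3(BJ)/def2-SVP the ranking comes out the same in 310, opposite in none, too close to call in 43; this pair is one of the pairs counted for the class.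

If a pair is a new one of this class, the difference at B3LYP/def2-SVP is kept as the estimate at B3LYP-D3(BJ)/def2-SVP, with 1.2 kcal/mol either way covering eight cases out of ten; the lower member stays the lower in 310 of 353 pairs that can be ranked; one reaction energy alone shifts by 7.2 kcal/mol in the median, at least double the 0.7 kcal/mol of a difference; what is measured is the change of level, not the error of either level.

In this pair the difference changes by 1.3 kcal/mol, outside the rule's 1.2 kcal/mol; no ranking can be given at B3LYP/def2-SVP; at B3LYP-D3(BJ)/def2-SVP the cyclobutyl member is the lower.

How often such an estimate holds was counted on some computed cases of the class; for further cases it may hold less often.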